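In `C[CH:3]1N[C:5]1(N)[OH:8].[CH2:1]=[CH2:6]>>C[CH:3](N[C:5](N)=[O:8])[CH2:6][CH3:1]`, the bonds C1-H8 and C3-C6 have to form, and the bonds O8-H8 and C3-C5 have to break. Its class: steps of two public data sets, computed anew, in which bonds between the same elements form, break and change their order in the same pattern.

What does the molecule that gives up H8 look like? The partner `C[CH:3]1N[C:5]1(N)[OH:8]` is an aziridine: a three-membered ring of C3, C5 and a nitrogen that carries one hydrogen. C3 bears a methyl group and one hydrogen. C5 bears no hydrogen; outside the ring it has an amino group and a hydroxyl group, whose oxygen is O8 and whose hydrogen is H8. C5 is thus bonded to three heteroatoms: the ring nitrogen, the amino nitrogen and O8. The bond C3-C5 is the ring's carbon-carbon bond.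

What does the other molecule bring? The partner `[CH2:1]=[CH2:6]` is ethene. Its two methylene ends, C1 and C6, are joined by a double bond, and each carries two hydrogens and nothing else.

Where do the reacting atoms end up? H8 passes from O8 to C1, and C3 becomes bonded to C6. The bond C5-O8 rises to a double bond. The bond C6-C1 drops to a single bond.

How are the reacting atoms linked at the saddle point? They form a ring of six atoms, running through C1, H8, O8, C5, C3 and C6.

What is new in the product? In `[CH3:1][CH2:6][CH:3](C)N[C:5](N)=[O:8]` the three-membered ring is gone and a urea stands in its place, with C5 as the carbonyl carbon. C3 now bears an ethyl group, whose methyl end is C1.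

Both barriers are electronic energies in the gas phase, counted from the separated molecules, on geometries from B3LYP-D3(BJ)/def2-SVP. From B3LYP/def2-SVP to B3LYP-D3(BJ)/def2-SVP this step's barrier goes from 42.1 kcal/mol to 35.7 kcal/mol: by -6.4 kcal/mol. Eight of ten of the 68 steps of its class computed alike show a move between -8.1 kcal/mol and -5.6 kcal/mol, with a median of -6.6 kcal/mol: this step lies inside that span. For a next step of this class computed alike: add the class's median to the barrier at B3LYP/def2-SVP and allow for 1.5 kcal/mol: in eight of ten or more of these steps the sum lay that near the barrier at B3LYP-D3(BJ)/def2-SVP. On this step itself 42.1 kcal/mol with the median added gives 35.5 kcal/mol, 0.2 kcal/mol from the 35.7 kcal/mol at B3LYP-D3(BJ)/def2-SVP: within that allowance; without the median added the miss is 6.4 kcal/mol; this step is one of the 68 steps counted.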